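Here is today's step, class: `O=C[C:9]([CH:7]=[CH2:6])=[CH2:2].c1coc(C[CH:4]=[O:3])c1>>O=C[C:9]1=[CH:7][CH2:6][C@@H:4](Cc2ccco2)[O:3][CH2:2]1`. What catches the eye first? The forecaster reasoned that the formyl group on C9 would pull electrons out of the four-carbon chain. The step drawn here, read from left to right, is a hetero-Diels-Alder reaction of a diene with a heterodienophile. Partner A is `[CH2:6]=[CH:7][C:9](=[CH2:2])C=O`, which bears C2, C6, C7 and C9, and partner B is `[O:3]=[CH:4]Cc1ccco1`, which bears O3 and C4.

You can read the rest off the drawing. C6-C4 forms and C2-O3 forms, and a six-membered ring closes. C9-C2, C6-C7 and C4-O3 each drop to a single bond, and C7-C9 rises to a double bond.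

How would the two ends pair up? The forecaster reasoned that C2 would be the electron-poor end of the chain and that C6 would be the richer end. It reasoned that C4 would be electrophilic and that O3 would offer its lone pair. The forecaster expected C6 to reach toward C4 and the oxygen to lean toward C2. Which contact should be the tighter one at the transition state? The forecaster expected the carbon-carbon bond to form ahead of the carbon-oxygen bond, and it expected C2-O3 to stay longer than C6-C4.

And how high should the climb be? The forecaster reasoned that the formyl group would deactivate the diene and that nothing would activate the aldehyde. It argued that the diene would also need to adopt its s-cis shape. The forecaster concluded that these points would all add to the barrier. What about the look of the saddle point? The forecaster judged that it should be central, resembling neither the reactants nor the product.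

Now turn to the calculation, and start with the saddle point itself. You find there a single imaginary frequency of 526i cm-1. The path runs in one stage, and along the path C6-C4 and C2-O3 change together. Look at that mode a little closer: C6-C4 makes up 56% of the stretching of the two forming bonds in the imaginary mode, and C2-O3 makes up 44% of the stretching of the two forming bonds in the imaginary mode.

How high is the climb? One convention comes before any energy: what follows is enthalpy at ωB97M-V/def2-TZVP on geometries from B3LYP-D3(BJ)/def2-SVP in the gas phase, with each barrier counted from the separated molecules, wherever nothing else is named. In the calculation, keeping the structures of the saddle point and of the minima on both sides as B3LYP-D3(BJ)/def2-SVP gave them, the barrier in enthalpy above the separated molecules in the gas phase is 15.2 kcal/mol at B3LYP-D3(BJ)/def2-SVP, 13.6 kcal/mol at PBE0-D3(BJ)/def2-SVP, 16.4 kcal/mol at PBE0-D3(BJ)/def2-TZVP, 22.3 kcal/mol at ωB97X-D/def2-TZVP and 21.1 kcal/mol at ωB97M-V/def2-TZVP. The blind forecast of 27.5 kcal/mol for the barrier in enthalpy above the separated molecules at ωB97M-V/def2-TZVP//B3LYP-D3(BJ)/def2-SVP in the gas phase came out 6.4 kcal/mol too high. For the step as a whole, the same treatment yields a reaction energy that comes to -29.6 kcal/mol in enthalpy between the separate, relaxed molecules of the two sides at ωB97M-V/def2-TZVP//B3LYP-D3(BJ)/def2-SVP in the gas phase.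

Next, the geometry of the saddle point, one forming bond at a time. The optimised structure has C6-C4 measuring 2.08 Å at the transition state. The forecast of 2.05 Å for C6-C4 came out 0.03 Å too short, which counts as a hit. Turn to the bond at the oxygen, and you read C2-O3 measuring 1.97 Å. The forecast of 2.35 Å for C2-O3 came out 0.38 Å too long. For scale, the path closes with C6-C4 measuring 1.54 Å at the product end of the path and C2-O3 measuring 1.41 Å.

By bond order is meant the Wiberg bond order in the IAO basis, by charge the IAO charge, at B3LYP-D3(BJ)/def2-SVP. Has charge moved between the molecules? Yes: partner A has given up 0.15 e of charge at the transition state, and partner B has taken up 0.15 e of charge at the transition state.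

What do the old bonds look like at the saddle point? The four-carbon chain shows a C7-C9 bond order of 1.33 at the transition state, a C6-C7 bond order of 1.46 and a C9-C2 bond order of 1.40. The aldehyde contributes a C4-O3 bond order of 1.44.

And the new bonds? There you have a C6-C4 bond order of 0.44 and a C2-O3 bond order of 0.38. Scaled against the whole path, C6-C4 stands at 44% of its change in bond order, and C2-O3 stands at 39% of its change in bond order. On average the two forming bonds stand at 41% of their change in bond order. The blind forecast that the transition state would be central holds: the transition state is central.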